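Bonds to make and break, read straight off `CS[C:7]([O:6][CH2:8][C:1](OC(C)=O)=[CH2:5])=[S:4]>>CS[C:7](=[O:6])[S:4][CH2:5][C:1](OC(C)=O)=[CH2:8]`: S4-C5 forms and O6-C8 breaks. As drawn, from left to right, this step is a concerted [3,3] rearrangement of an O-allylic thiono compound to the S-allylic thiolo compound.

Now, what each molecule is. Both are open chains as drawn. In the reactant, C7 is the hub: it carries a methylsulfanyl group, a double bond to S4 and a single bond to O6. O6 goes on to the methylene carbon C8, C8 is joined to C1, and C1 has a double bond to the terminal methylene carbon C5. In the product, C7 still carries the methylsulfanyl group, but it now has a double bond to O6 and a single bond to S4. S4 goes on to C5, C5 is joined to C1 by a single bond, and C1 has a double bond to C8, which is now the terminal methylene carbon.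

Bookkeeping for the other four bonds, all of them visible in the drawing. C7-O6 rises to a double bond. S4-C7 drops to a single bond. C8-C1 rises to a double bond. C1-C5 drops to a single bond. The net result: the sulfur S4 has gained C5 as a neighbour, and the oxygen O6 keeps C7 as its sole neighbour.

Next, what sits on the reacting atoms. C1 carries an acetoxy group, attached through its ester oxygen, in both structures, and it has no hydrogen. That group stands next to both C8 and C5, the two carbons whose bonds to the heteroatoms change. C8 and C5 each carry two hydrogens in both structures. C7 has the methylsulfanyl group as its one substituent outside the reacting atoms. S4 and O6 carry nothing beyond the bonds already named.

Walking round the reacting atoms: S4 to C7, C7 to O6, O6 to C8, C8 to C1, C1 to C5, and the new bond from C5 to S4. At the saddle point these six atoms form the ring of the reacting atoms, and its shape is a boat.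

Counted from the minimum at the reactant end of the path, the energies are electronic, at B3LYP-D3(BJ)/def2-SVP in the gas phase; how far a bond has come is measured by the share made of its change in Wiberg bond order from end to end of the path. 25.7 kcal/mol is the barrier, -11.6 kcal/mol the reaction energy. The saddle point has S4-C5 at 2.59 Å (bond order 0.30) and O6-C8 at 1.93 Å (bond order 0.41). On the mean the two forming and breaking bonds have come 43% of their way at the saddle point; the 205 steps of its class computed alike show a median of 42%, eight of ten between 40% and 44%: this step lies at the upper edge of that span, within a point of its end. Up to a reaction energy of -11.7 kcal/mol, their median, these steps make up the more downhill half, with saddle points at a median of 41%; the other half at 43%: 2 points apart, the more downhill half the less far along, but step by step the tie is weak (a correlation of +0.47 between reaction energy and progress; under +0.50): in this class the two halves do not part clearly; this step is of the less downhill half. Three classes computed alike, in the order of their median reaction energies, each with that median and with the median of how far the bonds have come at its saddle points: a Diels-Alder reaction, 3,936 steps: -35.1 kcal/mol, 35%; this step's class, 205 steps: -11.7 kcal/mol, 42%; a 1,3-shift of a silyl group from carbon to oxygen, 171 steps: -7.8 kcal/mol, 54%. Over the steps of this step's class the bond in S4-C5's place is the further along at the saddle point in 0 of every 100, the one in O6-C8's place in 77; in 23 the two are level or no call can be made; in this step O6-C8 is the further along. A next step of this step's class has 2 points to allow for around the class's median: eight of ten or more of its steps keep within that. With the geometries unchanged, a better level, ωB97M-V/def2-TZVP, gives this step a barrier of 32.9 kcal/mol.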